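Step to work through, as drawn: `COc1ccc(N2C[C@H:5]3C[C@@H]2CN3/C=C/C(=O)c2ccccc2Cl)cc1.O=C1c2ccccc2C(=O)[N:2]1[O:6]>>COc1ccc(N2C[C:5]3C[C@@H]2CN3/C=C/C(=O)c2ccccc2Cl)cc1.O=C1c2ccccc2C(=O)[N:2]1[OH:6]`. C5 carries H5, two methylene ring carbons and the ring nitrogen that bears the enone chain. One of those methylene carbons is bonded to the other ring nitrogen, which bears the methoxyphenyl group. O6 is drawn as a radical oxygen bonded only to N2, and N2 sits between the two carbonyl carbons of the phthalimide ring. H5-O6 forms and C5-H5 breaks. In the products C5 is a radical carbon and O6 carries the former H5. In kind, the step is a hydrogen atom transfer to the phthalimide N-oxyl radical.

The forecaster had the drawings, the bonds that change, the method and the questions, and no number. The forecaster reasoned that the nitrogen on C5 would give only weak help because its lone pair would be delocalised into the enone. It thought the cage would hold the developing radical orbital at a poor angle to that lone pair. The forecaster argued that the bridgehead carbon could not flatten and that the radical would stay pyramidal. It judged the bond formed in the hydroxy imide to be relatively weak, and it expected a clearly uphill step. An uphill step should mean a product-like transition state, with H5 past the centre toward O6. C5-H5 should be strongly stretched there and H5-O6 should be fairly short. The forecaster reasoned that the barrier would combine an intrinsic cost for abstraction by an oxyl with a share of the uphill energy. The bridgehead penalty should add a little, and the lost stretching zero-point energy should subtract a little.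

Where does H5 sit between C5 and O6? The optimised structure has 1.14 Å for H5-O6 and 1.40 Å for C5-H5 at the transition state. For scale, the computation returns C5-H5 measuring 1.09 Å at the path's start and H5-O6 at 0.97 Å in the path's last minimum. The blind forecast of 1.18 Å for H5-O6 in the transition state lay 0.04 Å too long. On C5-H5, the guess of 1.35 Å for C5-H5 was 0.05 Å too short. On the oxyl side the bond to look at is N2-O6, with N2-O6 at 1.25 Å at the start of the path, N2-O6 at 1.34 Å in the transition state and N2-O6 at 1.36 Å at the product end of the path.

Now the energies. For these, the measure is gas-phase free energy (Grimme's treatment of low modes, at 298 K and 1 atm), from the complex of the two partners. Both geometries and energies stem from OrbMol v2, a neural network potential. The potential stands in for ωB97M-V with def2-TZVPD. A small network taught on like steps at the potential's target DFT level adjusted the electronic energies and left the geometries unchanged. How high is the step? The computation finds a 28.7 kcal/mol barrier. The blind guess of 20.0 kcal/mol for the barrier lay 8.7 kcal/mol too low. And where does the step finish? It closes with a reaction energy of 26.0 kcal/mol between the two end minima, where the products lie together as one complex. One arrangement and conformer of the partners was followed, and a lower one may exist. The correction enters the electronic energy only, and the thermal terms are the potential's own.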